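`Fc1cc(F)cc(CC[S@H+:7][SiH2-:4])c1`

Two bonds are at stake in this step: Si4-H7 forms and S7-H7 breaks. Here is the step as drawn, with the reacting atoms labelled: `Fc1cc(F)cc(CC[S@H+:7][SiH2-:4])c1>>Fc1cc(F)cc(CC[S:7][SiH3:4])c1`. As drawn, from left to right, this step is a shift of a hydrogen from sulfur to silicon in the Lewis adduct of a silylene with a single thiol molecule, the second half of the insertion into the S-H bond, computed in the gas phase.

I read this the way I read any scheme, atom by atom. On the left, S7 carries three groups: the two-carbon chain that leads to the ring, the silicon Si4, and the hydrogen H7. S7 bears a formal plus charge, and Si4 bears a formal minus charge. On the right both charges are gone, and S7 holds only the chain and Si4. Counting hydrogens on the two reacting atoms is the quickest check. Si4 has two on the left and three on the right, while S7 has one on the left and none on the right. The one atom that changes partners is H7. It leaves S7 and ends up on Si4, the atom next to it. The six-membered ring, with both fluorine atoms meta to the chain, is drawn alike on the two sides, and so is the chain itself. S7 and Si4 stay joined in both drawings.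

Every question here comes down to that one hydrogen. I want three things from the calculation: how high the climb is, where on the path its top lies, and the energy balance between the two ends. I take them in the order of the path, from the left-hand end to the right-hand end.

For all that comes now, the level is B3LYP-D3(BJ)/def2-SVP in the gas phase, the energies are given in electronic energy and a barrier is counted from the minimum at the reactant end of the path, unless something else is named. The charges are IAO charges and the bond orders are of Wiberg's kind, in the IAO basis. The path has a single stage.

Watch H7 between its two neighbours, Si4 and S7. The point at 12% of the stretch of the path in which the bonds change has an electronic energy at B3LYP-D3(BJ)/def2-SVP in the gas phase of 8.1 kcal/mol above the minimum at the reactant end of the path, with 2.18 Å for Si4-H7 (bond order 0.09), 1.37 Å for S7-H7 (0.87).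

Where does the transition state lie? 63% of the stretch of the path in which the bonds change lies before the transition state. Judged by how far the bond changes have come, the transition state is late.

How much does it cost to carry H7 over that top? The calculation gives a barrier of 12.7 kcal/mol in electronic energy above the minimum at the reactant end of the path at B3LYP-D3(BJ)/def2-SVP in the gas phase. Beside it stands a barrier of 17.2 kcal/mol in electronic energy above the minimum at the reactant end of the path at ωB97M-V/def2-TZVP//B3LYP-D3(BJ)/def2-SVP in the gas phase.

Back to H7, with S7 and Si4 on either side of it. The point at 95% of the stretch of the path in which the bonds change has an electronic energy at B3LYP-D3(BJ)/def2-SVP in the gas phase of 7.0 kcal/mol above the minimum at the reactant end of the path, with 1.51 Å for Si4-H7 (bond order 0.85), 2.01 Å for S7-H7 (0.12). The path goes on beyond the point at 95% of that stretch: the energy there is still 54.2 kcal/mol above the minimum at the product end of the path. The step comes out with a reaction energy of -47.2 kcal/mol in electronic energy between the minima at the two ends of the path at B3LYP-D3(BJ)/def2-SVP in the gas phase.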